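`COC(=O)[N-:2]/[N+:8](C)=[N:1]/C.CC(=O)O[CH:9]=[CH2:3]>>COC(=O)[N:2]1[N:8](C)[N:1](C)[CH2:3][C@@H:9]1OC(C)=O`

`CC(=O)[N-:2]/[N+:8](C)=[N:1]/C.CC(=O)O[CH:9]=[CH2:3]>>CC(=O)O[C@H:9]1[N:2](C(C)=O)[N:8](C)[N:1](C)[CH2:3]1`

As drawn, from left to right, either reaction is a 1,3-dipolar cycloaddition of an azimine to an alkene.

The single change between the two structures is the group on N2: the methoxycarbonyl member carries a methoxycarbonyl group there, and the acetyl member carries an acetyl group. In both, the carbonyl carbon of that group is bonded directly to N2, and N2 is an atom that gains a bond in the reaction. The rest of the two drawings is the same, except that the products are drawn with opposite configurations at C9; that choice is arbitrary, as each reaction gives both enantiomers. The azimine is a chain of three nitrogens, N1, N8 and N2. N1 carries a methyl group and is drawn with a double bond to N8. N8 carries a methyl group too, along with the formal positive charge. N2 carries the formal negative charge. The alkene partner in both members is vinyl acetate: C3 is its bare methylene end, and C9 bears the acetoxy group. The two ends of the nitrogen chain add across the alkene. N1-C3 forms and N2-C9 forms, and no bond breaks. N1-N8 drops to a single bond, and C3-C9 drops to a single bond. The products carry no formal charges. Each product is a saturated five-membered ring of N2, N8, N1, C3 and C9, with methyl groups on N1 and N8, the acyl-type group from the azimine still on N2, and the acetoxy group still on C9.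

No lower barrier is named where the two lie within 1.0 kcal/mol; one set of geometries, from B3LYP-D3(BJ)/def2-SVP, serves both kinds of energy, and the harmonic frequencies come from there too; either member's barrier starts from the separated molecules; all barriers here come from one level, B3LYP-D3(BJ)/def2-SVP, in the gas phase; the free energies are for 298.15 K, each molecule taken as an ideal gas at 1 atm; two freely moving molecules have become one body at the saddle point, which trades translation and rotation for vibration, and the free energy counts this trade where the electronic energy does not. The members are compared by their endo transition states, and the exo ones are left out.

The barriers in electronic energy are 5.6 kcal/mol for the methoxycarbonyl member and 6.1 kcal/mol for the acetyl member; the gap, 0.5 kcal/mol, is too close to call.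

In free energy, the methoxycarbonyl member has a barrier of 21.4 kcal/mol and the acetyl member one of 23.1 kcal/mol; the gap is 1.7 kcal/mol, and the lower barrier is the methoxycarbonyl member's.

The methoxycarbonyl member's barrier moves by +15.8 kcal/mol from electronic energy to free energy, the acetyl member's by +17.0 kcal/mol; taken as the acetyl member's barrier less the methoxycarbonyl member's, the gap is +0.5 kcal/mol in electronic energy and +1.7 kcal/mol in free energy, a move of 1.2 kcal/mol.

Across 189 counted pairs of 162 reactions in this class, a barrier's move has a median size of 15.6 kcal/mol, a gap's move one of 0.5 kcal/mol, and eight of ten gaps move by no more than 1.0 kcal/mol; among the 117 pairs with a called gap in electronic energy the order is the same in free energy for 98, the other way round for none and too close to call for 19; this pair is one of those counted.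

With a further pair of the class in view, take the gap in electronic energy as the estimate of the gap in free energy, usually to within 1.0 kcal/mol; a single barrier is another matter: its median move, 15.6 kcal/mol, is at least twice the gap's, 0.5 kcal/mol; none of these numbers says how accurate the harmonic treatment is.

For this pair the gap's move is 1.2 kcal/mol: beyond the 1.0 kcal/mol of eight in ten; and an order that cannot be called in electronic energy is called in free energy: the lower barrier is the methoxycarbonyl member's.

How often such an estimate holds was counted on some computed cases of the class; for further cases it may hold less often.

Outside that comparison, on the same geometries, the more reliable ωB97M-V/def2-TZVP gives electronic barriers of 14.7 kcal/mol for the methoxycarbonyl member and 15.8 kcal/mol for the acetyl member.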